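`Fc1cc(F)cc(/[CH:9]=[CH:3]\[CH2:8][N:6]=[N+:2]=[N-:4])c1`

We start with two bonds, N4-C9 and N6-C8, and we write the step out on the board: `Fc1cc(F)cc(/[CH:9]=[CH:3]\[CH2:8][N:6]=[N+:2]=[N-:4])c1>>Fc1cc(F)cc([C@H:9]([N:4]=[N+:2]=[N-:6])[CH:3]=[CH2:8])c1`. N4-C9 forms and N6-C8 breaks. Reading along the reactant, the chain runs N4, N2, N6, C8, C3, C9, with N4 at the free end of the azide group and the aryl ring, carrying its two fluorines, on C9. In the product N6 stands at the free end, and C9 holds the azide group, the aryl ring, a hydrogen and the vinyl group. C3-C9 drops to a single bond and C8-C3 rises to a double bond. As drawn, from left to right, this step is a [3,3]-sigmatropic shift of an allylic azide (Winstein rearrangement).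

Now to the saddle point. How far apart are the two pairs of atoms there? We find N4-C9 at 2.15 Å and N6-C8 at 2.16 Å at the transition state. By bond order is meant the Wiberg bond order in the IAO basis, by charge the IAO charge, at B3LYP-D3(BJ)/def2-SVP. Has each bond come equally far along its change? In the calculation, N4-C9 has made 36% of its change in bond order at the transition state, and N6-C8 has made 66% of its change in bond order. Along the path N4-C9 lags behind N6-C8. Where between reactant and product does this structure lie? On average the two forming and breaking bonds stand at 51% of their change in bond order at the transition state, and the transition state is central. And does the change come in one sweep or in pieces? Along the path the bonds change in one stage.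

What happens to the charge at the two ends of the new bond? At the azide end we see a charge of -0.19 e on N4 at the reactant end of the path and a charge of -0.31 e on N4 at the transition state. Its carbon partner shows a charge of -0.14 e on C9 at the reactant end of the path and a charge of -0.03 e on C9 at the transition state.

How high is the climb to this structure? For the energies, unless the sentence names something else, read every energy as electronic energy at ωB97M-V/def2-TZVP on geometries from B3LYP-D3(BJ)/def2-SVP in the gas phase and every barrier as measured from the reactant at its lowest located minimum. The calculation gives a 28.5 kcal/mol barrier in electronic energy above the reactant at its lowest located minimum at ωB97M-V/def2-TZVP//B3LYP-D3(BJ)/def2-SVP in the gas phase. And where does the step end? It closes with a reaction energy that comes to 0.1 kcal/mol in electronic energy between the reactant and the product, each at its lowest located minimum at ωB97M-V/def2-TZVP//B3LYP-D3(BJ)/def2-SVP in the gas phase.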